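The question is how high the barrier of the step `O=[C:3]1[CH:6]=[C:7](F)[C@H:8]1Cl>>O=[C:3]=[CH:6]/[C:7](F)=[CH:8]\Cl` stands, and what that barrier means for each kind of energy. The ring holds four carbons: C3 bears the carbonyl oxygen, C6 a hydrogen, C7 a fluorine, and C8 a chlorine and a hydrogen. C3 and C8 are directly bonded, so the carbonyl group stands next to the chlorine-bearing carbon. On the way to the open chain, C3-C8 breaks, C3-C6 rises to a double bond, C7-C8 rises to a double bond and C6-C7 drops to a single bond.

The step drawn here, read from left to right, is an electrocyclic ring opening of a cyclobutenone to a vinylketene.

From the structures one would expect the termini to twist by conrotatory motion as C3-C8 stretches. The forecaster reasoned that the ring would pay back its energy only after that stretching and twisting had begun. The forecaster mistakenly expected the chlorine on C8 to rotate outward, a rotation that should lower the barrier, but in the drawn step it rotates inward and ends cis to C6. The fluorine on C7 should have only a mild effect on the barrier. The forecaster judged that a ketene would be less stabilised than a ring ketone, so the energy set free by opening the ring should be largely offset. The forecaster expected a small positive reaction energy.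

What follows is electronic energy at ωB97M-V/def2-TZVP on geometries from B3LYP-D3(BJ)/def2-SVP in the gas phase wherever nothing else is named, with each barrier counted from the reactant at its lowest located minimum. The calculation finds a barrier in electronic energy above the reactant at its lowest located minimum at ωB97M-V/def2-TZVP//B3LYP-D3(BJ)/def2-SVP in the gas phase that comes to 30.3 kcal/mol. The blind forecast of 27.0 kcal/mol for the barrier in electronic energy above the reactant at its lowest located minimum at ωB97M-V/def2-TZVP//B3LYP-D3(BJ)/def2-SVP in the gas phase came out 3.3 kcal/mol too low.

Zero-point energy is the next kind, with a barrier in electronic energy with zero-point energy above the reactant at its lowest located minimum at ωB97M-V/def2-TZVP//B3LYP-D3(BJ)/def2-SVP in the gas phase that comes to 28.7 kcal/mol. Enthalpy then brings a barrier in enthalpy above the reactant at its lowest located minimum at ωB97M-V/def2-TZVP//B3LYP-D3(BJ)/def2-SVP in the gas phase that comes to 28.7 kcal/mol. Free energy comes after it, and the harmonic treatment shows a barrier in free energy (harmonic, 1 atm) above the reactant at its lowest located minimum at ωB97M-V/def2-TZVP//B3LYP-D3(BJ)/def2-SVP in the gas phase that comes to 28.7 kcal/mol. Going from electronic energy to free energy (low modes after Grimme, 1 atm) at B3LYP-D3(BJ)/def2-SVP in the gas phase lowers the barrier, counted from the reactant at its lowest located minimum, by 1.6 kcal/mol.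

The standard state of a free energy is the reference concentration or pressure of each species, a fixed molarity for dissolved species and a fixed pressure for gases. On the molar standard state, the step shows a barrier in free energy (harmonic, 1 M) above the reactant at its lowest located minimum at ωB97M-V/def2-TZVP//B3LYP-D3(BJ)/def2-SVP in the gas phase that comes to 28.7 kcal/mol.

The path ends with a -1.9 kcal/mol reaction energy in electronic energy between the minima at the two ends of the path at ωB97M-V/def2-TZVP//B3LYP-D3(BJ)/def2-SVP in the gas phase. The same path also carries a -5.3 kcal/mol reaction energy in electronic energy between the minima at the two ends of the path at B3LYP-D3(BJ)/def2-SVP in the gas phase. The separated molecules show a -2.7 kcal/mol reaction energy in electronic energy between the separate, relaxed molecules of the two sides at ωB97M-V/def2-TZVP//B3LYP-D3(BJ)/def2-SVP in the gas phase. The blind forecast of 3.0 kcal/mol for the reaction energy in electronic energy between the separate, relaxed molecules of the two sides at ωB97M-V/def2-TZVP//B3LYP-D3(BJ)/def2-SVP in the gas phase came out 5.7 kcal/mol too high.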